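`N#CC[N:4]=[N+:5]=[N-:6].O=C(C(F)(F)F)[CH:8]=[CH2:1]`

I start with the bonds. N4-C1 forms. N6-C8 forms. Those are the two new bonds, and they are all that the drawing asks me to make. Nothing is broken outright.

Now the molecules. The azide is `N#CC[N:4]=[N+:5]=[N-:6]`. N4 carries the cyanomethyl group, N5 sits in the middle with the formal positive charge, and N6 is the terminal nitrogen with the formal negative charge. The alkene is `O=C(C(F)(F)F)[CH:8]=[CH2:1]`. C1 is the methylene end. C8 bears the trifluoroacetyl group. The product is `N#CC[N:4]1[N:5]=[N:6][C@H:8](C(=O)C(F)(F)F)[CH2:1]1`.

I check the connectivity in the product. N4 is bonded to C1, C1 to C8, C8 to N6, N6 to N5, N5 back to N4. That is a ring of five atoms as drawn. C1-C8 drops to a single bond, and so does N4-N5. N5-N6 stays a double bond in the drawing, and both formal charges are gone. C8 becomes a stereocentre, with the trifluoroacetyl group still on it.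

The saddle point brings the reacting atoms into a ring of five atoms, with the enone s-cis.

My questions are these. Where along the path does the transition state lie? How high is it? How do N4-C1 and N6-C8 stand at each point I look at? Does the change happen in one go or in separate stages?

I need conventions. For the energies, what follows is electronic energy at B3LYP-D3(BJ)/def2-SVP in the gas phase wherever nothing else is named, with each barrier counted from the complex of the two partners. For the bonds, the bond orders are of Wiberg's kind, in the IAO basis.

I walk from the reactant end. I stop on the way up and look at the two gaps, nitrogen to carbon, on each side of the ring. The calculation finds that at 26% of the stretch of the path in which the bonds change the electronic energy at B3LYP-D3(BJ)/def2-SVP in the gas phase is 11.5 kcal/mol above the complex of the two partners, with N4-C1 at 2.25 Å (bond order 0.19), N6-C8 at 2.52 Å (0.11).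

Next I want the top. On its place, the transition state lies at 44% of the stretch of the path in which the bonds change. There I look at the same two contacts again: at 44% of the stretch of the path in which the bonds change the electronic energy at B3LYP-D3(BJ)/def2-SVP in the gas phase is 14.3 kcal/mol above the complex of the two partners, with N4-C1 at 2.03 Å (bond order 0.40), N6-C8 at 2.32 Å (0.27). On how to call that position, judged by how far the bond changes have come, the transition state is early.

The height is now settled as a 14.3 kcal/mol barrier in electronic energy above the complex of the two partners at B3LYP-D3(BJ)/def2-SVP in the gas phase. A single point on the same geometry yields an 18.6 kcal/mol barrier in electronic energy above the complex of the two partners at ωB97M-V/def2-TZVP//B3LYP-D3(BJ)/def2-SVP in the gas phase.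

Now the pacing of each new bond. For the bond at the methylene end, N4-C1 reaches half of its change at 50% of the stretch of the path in which the bonds change. For the bond at the carbon that bears the trifluoroacetyl group, N6-C8 reaches half of its change at 62% of that stretch.

What about stages? Along the path the bonds change in one stage.

I go on to the product end. What I look at there is the ring itself, and the energy that goes with it. In the computed path, at 99% of the stretch of the path in which the bonds change the electronic energy at B3LYP-D3(BJ)/def2-SVP in the gas phase is 15.8 kcal/mol below the complex of the two partners, with N4-C1 at 1.49 Å (bond order 0.94), N6-C8 at 1.64 Å (0.87).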